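The question is which bonds change in the step `CC(C)/[CH:5]=[S+:9]/[O-:4].C[C:7](c1ccco1)=[CH2:3]>>CC(C)[C@H:5]1[S:9][O:4][CH2:3][C@:7]1(C)c1ccco1` and how high its barrier is. In `CC(C)/[CH:5]=[S+:9]/[O-:4]`, C5 carries an isopropyl group and one hydrogen and stands in a double bond to S9. S9 bears a formal positive charge and a single bond to O4, and O4 bears the formal negative charge. In `C[C:7](c1ccco1)=[CH2:3]`, C7 carries a methyl group and a furan ring, joined through the ring carbon next to the furan oxygen, and stands in a double bond to C3. C3 is a methylene end with two hydrogens.

The sulfur species offers a chain of three atoms, C5, S9 and O4, with C5 and O4 at its ends. The alkene offers two atoms, C7 and C3. The product `CC(C)[C@H:5]1[S:9][O:4][CH2:3][C@:7]1(C)c1ccco1` as drawn is a saturated ring of five atoms, running C5, S9, O4, C3, C7 and back to C5. Sulfur and oxygen are neighbours in that ring, and the other three ring atoms are carbon.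

Setting the product beside the reactants gives the bond changes. C5-C7 forms, joining the carbon with the isopropyl group to the carbon with the methyl group and the furan ring. O4-C3 forms, joining the oxygen to the methylene end. C5-S9 drops to a single bond, and C7-C3 drops to a single bond. Both formal charges are gone from the product, where S9 is a neutral sulfur with one single bond to C5 and one to O4. C7 now has four carbon neighbours: the methyl carbon, the furan carbon, C5 and C3. The furan ring remains a substituent on C7, and none of its bonds changes. C5 and C7 are both stereocentres in the product as drawn.

At the saddle point the reacting atoms form a ring of five atoms, and the shape is endo. Its height is what remains to be found.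

Each number in a solvent rests on single points at the gas-phase geometries, in electronic energy at B3LYP-D3(BJ)/def2-SVP, and is set against the gas phase; the barrier is counted from the complex of the two partners; up to 0.5 kcal/mol counts as about the same. For this step the calculation gives a barrier of 17.7 kcal/mol in the gas phase. In the conductor-like model acetonitrile raises the barrier by 2.0 kcal/mol and toluene raises it by 1.0 kcal/mol. In SMD acetonitrile raises the barrier by 1.3 kcal/mol and toluene raises it by 0.7 kcal/mol. The two continuum models part most for acetonitrile: SMD gives a barrier 0.7 kcal/mol lower than the conductor-like model. Charges are IAO charges. The labelled atoms are C5, S9 and O4 of the sulfur species and C7 and C3 of the alkene, and at them C5-C7 and O4-C3 form and C5-S9 and C7-C3 each drop to a single bond. Signs aside, the labelled atoms bear 0.55 e less charge at the transition state than at the reactant end of the path. Take 100 steps computed alike whose labelled atoms bear over 0.10 e less charge, signs aside, at the transition state: acetonitrile in the conductor-like model lowers the barrier in 31 of them, leaves it about the same in 35 and raises it in 34; this step is among the 34 with the higher barrier; in SMD acetonitrile raises this step's barrier. Endo and exo go by the alkene's methyl group here, and not by its aryl group. The def2-SVP basis is too small for the bonds of oxidised sulfur. On the same geometries the more reliable ωB97M-V/def2-TZVP gives this step a gas-phase barrier of 27.0 kcal/mol.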